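`C1CCC(/[CH:5]=[CH:2]\[CH2:1][O:4][C:8]#[N:9])C1>>C1CCC([C@@H:5]([N:9]=[C:8]=[O:4])[CH:2]=[CH2:1])C1`

`C[Si](C)(C)C/[CH:5]=[CH:2]\[CH2:1][O:4][C:8]#[N:9]>>C[Si](C)(C)C[C@H:5]([CH:2]=[CH2:1])[N:9]=[C:8]=[O:4]`

One class holds both reactions shown: taken from left to right as drawn, either one is a [3,3]-sigmatropic rearrangement of an allylic cyanate or thiocyanate to an isocyanate or isothiocyanate.

The cyclopentyl member and the (trimethylsilyl)methyl member carry the same six labelled atoms in the same roles. On the left-hand side of each stands an allylic cyanate: the methylene carbon C1 bears O4, O4 is bonded to C8, C8 ends in N9, and C1 is joined through C2 to the alkene carbon C5. On the right-hand side of each stands an allylic isocyanate: C5 bears N9, and C2 and C1 form a vinyl group with C1 as its methylene end. The right-hand side has the bond N9-C5, which the left-hand side lacks, and O4-C1 is lost. C8-O4 rises to a double bond, C1-C2 rises to a double bond, C2-C5 drops to a single bond, and N9-C8, triple on the left-hand side, is double on the right-hand side. The one group changed is the substituent on C5: a cyclopentyl ring, joined through one ring carbon, in the cyclopentyl member, and a (trimethylsilyl)methyl group, joined through its methylene carbon, in the (trimethylsilyl)methyl member. On both sides this group sits directly on C5, an atom whose bonds change; on the right-hand side it shares C5 with N9 and the vinyl group.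

Reaction energies are ranked with their signs, the more negative being the lower, and not ranked at 1.0 kcal/mol or less apart; what is compared throughout is the reaction energy at B3LYP-D3(BJ)/def2-SVP in the gas phase; reactants and products keep the structures optimised at B3LYP-D3(BJ)/def2-SVP, where their harmonic frequencies are computed as well; right-hand side less left-hand side, taken between the reactant and the product, each at its lowest located minimum: that is either member's reaction energy; free energy is meant at 298.15 K, with each molecule as an ideal gas at 1 atm. In electronic energy the reaction energy of the cyclopentyl member is -30.2 kcal/mol and that of the (trimethylsilyl)methyl member -27.1 kcal/mol; the cyclopentyl member's reaction energy is the lower of the two, by 3.1 kcal/mol. In free energy the cyclopentyl member shows a reaction energy of -28.6 kcal/mol, the (trimethylsilyl)methyl member one of -27.8 kcal/mol; with a difference of 0.8 kcal/mol no lower member is named. The (trimethylsilyl)methyl member's reaction energy less the cyclopentyl member's equals the energy of an exchange on paper, in which the (trimethylsilyl)methyl member's reaction runs forwards and the cyclopentyl member's backwards. From electronic energy to free energy, +1.6 kcal/mol is the shift of the cyclopentyl member's reaction energy and -0.7 kcal/mol that of the (trimethylsilyl)methyl member's; that takes the difference from +3.1 kcal/mol to +0.8 kcal/mol: a change of 2.3 kcal/mol. Within the class (205 counted pairs from 147 reactions), signs aside, the median is 0.6 kcal/mol for a reaction energy's shift and 0.7 kcal/mol for a difference's change, and 1.3 kcal/mol bounds the change in eight pairs out of ten; ranking is possible in electronic energy for 151 pairs: in free energy the ranking comes out the same in 121, opposite in none, too close to call in 30; this pair was itself counted. If a further pair from the class is to be judged, no correction is applied: the difference in electronic energy is taken over in free energy, and eight times out of ten that misses by 1.3 kcal/mol or less; the lower member stays the lower in 121 of 151 pairs that can be ranked; in this class one reaction energy alone shifts no more than a difference changes: 0.6 kcal/mol against 0.7 kcal/mol in the median; whether the harmonic treatment is right in itself, these counts do not say. Carried over unchanged, this pair's difference would be off by 2.3 kcal/mol, outside the 1.3 kcal/mol allowed; and a ranking is possible in electronic energy (the cyclopentyl member lower) but not in free energy.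

How often such an estimate holds was counted on some computed cases of the class; for further cases it may hold less often.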